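`Clc1ccc([C:9](=[CH:10]/[CH:2]=[CH2:3])/[CH:4]=[CH:7]\[CH3:8])cc1`

Given `C=C/C=C(\C=C/C)c1ccc(Cl)cc1`, where does the hydrogen H8 on C8 land: on C10 or on C3? Begin with what the drawing settles. C8 is a methyl carbon joined to C7. C7 is double-bonded to C4, and C4 is joined to C9, the carbon that bears the chlorophenyl ring. C9 is double-bonded to C10, C10 is joined to C2, and C2 is double-bonded to the end carbon C3. Two paths start from this one structure, and each of them breaks one bond and forms one.

The one-seven hydrogen shift is `Clc1ccc([C:9](=[CH:10]/[CH:2]=[CH2:3])/[CH:4]=[CH:7]\[CH3:8])cc1>>Clc1ccc([C:9](/[CH:10]=[CH:2]\[CH3:3])=[CH:4]/[CH:7]=[CH2:8])cc1`. H8-C8 breaks and H8-C3 forms. Along the chain, C8-C7, C4-C9 and C10-C2 each rise to a double bond, while C7-C4, C9-C10 and C2-C3 each drop to a single bond. The product, `C=C/C=C(\C=C/C)c1ccc(Cl)cc1`, is drawn with the connectivity of the reactant, the methyl group now standing at the other end of the chain.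

The one-five hydrogen shift is `C=C/[CH:10]=[C:9](c1ccc(Cl)cc1)\[CH:4]=[CH:7]/[CH3:8]>>C=C[CH2:10]/[C:9](c1ccc(Cl)cc1)=[CH:4]\[CH:7]=[CH2:8]`. H8-C8 breaks here too, but the new bond is H8-C10. C8-C7 and C4-C9 rise to double bonds, C7-C4 and C9-C10 drop to single bonds, and the product is `C=C/C=C(\CC=C)c1ccc(Cl)cc1`.

Three things have to be known. Where does H8 stand at each transition state? How high is each barrier? What sets the two transition states apart?

Before any share of a bond's change can be read, its scale has to be fixed: the bond orders are of Wiberg's kind, in the IAO basis, at B3LYP-D3(BJ)/def2-SVP. Take the seven-atom shift. The optimised structure has H8-C3 at 1.37 Å and H8-C8 at 1.37 Å at the transition state of the one-seven hydrogen shift to EZ-alkenes path. How far have these two bonds come in bond order? H8-C3 has covered 48% of the way to its product bond order, and H8-C8 has covered 52% of the way to its product bond order.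

The same two questions go to the other path. Its optimised structure has H8-C10 at 1.46 Å and H8-C8 at 1.42 Å at the transition state of the one-five hydrogen shift to E-alkene path. In bond order, H8-C10 has covered 47% of the way to its product bond order, and H8-C8 has covered 51% of the way to its product bond order.

Geometry alone leaves the barriers open, and an energy needs its convention stated. The level is ωB97M-V/def2-TZVP//B3LYP-D3(BJ)/def2-SVP in the gas phase and the energies are given in electronic energy, unless something else is named; a barrier is counted from the reactant at its lowest located minimum. From that common zero, going from the one-five hydrogen shift to E-alkene path to the one-seven hydrogen shift to EZ-alkenes path lowers the barrier in electronic energy above the reactant at its lowest located minimum at ωB97M-V/def2-TZVP//B3LYP-D3(BJ)/def2-SVP in the gas phase by 13.3 kcal/mol, from 40.5 kcal/mol to 27.2 kcal/mol. The one-seven hydrogen shift to EZ-alkenes path is favoured over the one-five hydrogen shift to E-alkene path, of the paths computed.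

What separates the two transition states? The breaking bond is common to both paths, which gives a direct test. Is H8-C8 stretched to one and the same length in each? H8-C8 at the transition state of the one-five hydrogen shift to E-alkene path, 1.42 Å, is longer than that bond at the transition state of the one-seven hydrogen shift to EZ-alkenes path, 1.37 Å. Has it made the same share of its change? The share of its change in bond order that H8-C8 has made at the transition state of the one-five hydrogen shift to E-alkene path, 51%, and that at the transition state of the one-seven hydrogen shift to EZ-alkenes path, 52%, are about the same.

Is either path uneven in the way it passes H8 from carbon to carbon? H8-C8 and H8-C10 are about equally far along at the transition state of the one-five hydrogen shift to E-alkene path, and H8-C8 and H8-C3 are about equally far along at the transition state of the one-seven hydrogen shift to EZ-alkenes path. And where do the transition states stand between reactant and product? The transition state is central in both paths.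

The end points deserve a check as well. How do the two products compare with the reactant? The reaction energy in electronic energy between the separate, relaxed molecules of the two sides at ωB97M-V/def2-TZVP//B3LYP-D3(BJ)/def2-SVP in the gas phase on the one-five hydrogen shift to E-alkene path, 4.2 kcal/mol, is higher than that on the one-seven hydrogen shift to EZ-alkenes path, 0.0 kcal/mol.

One doubt remains: does the gap hang on the method used for the energies? The geometry's own method offers a second reading. The barrier in electronic energy above the reactant at its lowest located minimum at B3LYP-D3(BJ)/def2-SVP in the gas phase on the one-seven hydrogen shift to EZ-alkenes path, 20.8 kcal/mol, is lower than that on the one-five hydrogen shift to E-alkene path, 37.5 kcal/mol.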